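The bonds to be made in `FC(F)[C:4]#[N+:9][S-:3].CC[C:8](C1CC1)=[O:5]>>CC[C@@:8]1(C2CC2)[C:4](C(F)F)=[N:9][S:3][O:5]1` are C4-C8 and S3-O5. The step drawn here, read from left to right, is a 1,3-dipolar cycloaddition of a nitrile sulfide to a carbonyl group. This way round is one of two ways in which these two partners could add; calculation alone does not settle which way such partners take in an experiment. The nitrile sulfide `FC(F)[C:4]#[N+:9][S-:3]` is a three-atom chain of carbon, nitrogen and sulfur: C4 carries a difluoromethyl group and is triple-bonded to N9, which bears a formal positive charge, and N9 is bonded to the terminal S3, which bears a formal negative charge. The second molecule, `CC[C:8](=[O:5])C1CC1`, is a ketone: its carbonyl carbon C8 is double-bonded to O5 and carries an ethyl group and a cyclopropyl group. C4-C8 joins the carbon end of the nitrile sulfide to the carbonyl carbon, and S3-O5 joins the sulfur end to the carbonyl oxygen. No bond is lost outright as drawn: the C4-N9 triple bond becomes a double bond, and C8-O5 drops to a single bond. The product `CC[C@:8]1(C2CC2)[O:5][S:3][N:9]=[C:4]1C(F)F` has a five-membered ring of one oxygen, one sulfur, one nitrogen and two carbons, and it carries no formal charge. C8 is now a stereocentre, drawn with one configuration, bearing the ethyl and cyclopropyl groups beside O5 and C4. All energies are electronic energies in the gas phase; the two levels differ in how the energy is computed, not in the structures: the geometries are those of B3LYP-D3(BJ)/def2-SVP; a reaction energy is the difference between the separate, relaxed molecules of the two sides. The reaction energy of this step is -19.2 kcal/mol at B3LYP-D3(BJ)/def2-SVP, -17.9 kcal/mol at B3LYP-D3(BJ)/def2-TZVP, a shift of +1.3 kcal/mol. Among the 63 steps counted for this class, the same change of level shifts the reaction energy by +2.9 kcal/mol in the median, by +2.2 kcal/mol to +3.5 kcal/mol in eight of ten; not among those counted, this step lies under that span. Given a further step of the class, add 2.9 kcal/mol to the value at B3LYP-D3(BJ)/def2-SVP, and the result estimates that step's reaction energy at B3LYP-D3(BJ)/def2-TZVP; 0.7 kcal/mol is the margin, as far as that span reaches from the median; that margin is on the change of level alone. For this step the rule yields -19.2 kcal/mol plus 2.9 kcal/mol, that is -16.3 kcal/mol; the value computed at B3LYP-D3(BJ)/def2-TZVP is -17.9 kcal/mol, a gap of 1.6 kcal/mol, outside the margin. On the same geometries the more reliable ωB97M-V/def2-TZVP gives this step a reaction energy of -29.6 kcal/mol.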